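The exam question: which bonds change when the two molecules below combine, and where on the path does the transition state lie?

The answer begins at the reactant end of the path, with the reaction as drawn: `CC[N+:6](=[CH2:1])[O-:3].CS(=O)(=O)[C:7]#[N:8]>>CC[N:6]1[CH2:1][N:8]=[C:7](S(C)(=O)=O)[O:3]1`. As drawn, from left to right, this step is a 1,3-dipolar cycloaddition of a nitrone to a nitrile. In the left-hand molecule, N6 carries an ethyl group and the formal positive charge; it is double-bonded to the methylene carbon C1 and single-bonded to O3, which carries the formal negative charge. In the second molecule, C7 carries a methyl sulfonyl group and is triple-bonded to N8. Reading the product off the drawing, two bonds must form: C1-N8 and O3-C7. They close a ring of five atoms, running N6, C1, N8, C7, O3 and back to N6. C1-N6 is drawn double on the left and single in the product, and N8-C7 is drawn triple on the left and double in the product. C7 keeps its sulfonyl group, N6 keeps its ethyl group, and the product is drawn with formal charges on neither N6 nor O3.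

Barriers are counted from the complex of the two partners; unless something else is named they are given in electronic energy, in the gas phase, at B3LYP-D3(BJ)/def2-SVP. Bond orders are Wiberg bond orders in the IAO basis. The pairs to watch are C1 with N8 and O3 with C7. At 2% of the stretch of the path in which the bonds change the electronic energy at B3LYP-D3(BJ)/def2-SVP in the gas phase is 2.6 kcal/mol above the complex of the two partners, with C1-N8 at 2.65 Å (bond order 0.06), O3-C7 at 2.31 Å (0.11).

Where on this stretch does the transition state lie? The transition state comes at 54% of the stretch of the path in which the bonds change. How high does it stand? In the calculation the climb to it comes out as a barrier of 12.7 kcal/mol in electronic energy above the complex of the two partners at B3LYP-D3(BJ)/def2-SVP in the gas phase. Beside that figure stands a barrier of 14.6 kcal/mol in electronic energy above the complex of the two partners at ωB97M-V/def2-TZVP//B3LYP-D3(BJ)/def2-SVP in the gas phase. How far have the bond changes come at the transition state? Judged by how far the bond changes have come, the transition state is early. Along the path the bonds change in one stage.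

Now look again at C1 with N8 and at O3 with C7, at the close of the stretch. At 96% of the stretch of the path in which the bonds change the electronic energy at B3LYP-D3(BJ)/def2-SVP in the gas phase is 11.9 kcal/mol below the complex of the two partners, with C1-N8 at 1.57 Å (bond order 0.91), O3-C7 at 1.39 Å (1.00). At 96% of that stretch the path is not yet at its end: the energy there lies 6.8 kcal/mol above the minimum at the product end of the path. The calculation gives a reaction energy of -18.7 kcal/mol in electronic energy between the minima at the two ends of the path at B3LYP-D3(BJ)/def2-SVP in the gas phase.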